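Question: acrolein and dihydropyran can join in four ways to give a fused bicycle; which bonds does each way make, how far have they come at the transition state, and how do the four barriers lie?

Start from the structures as drawn. The first reactant, `[CH2:4]=[CH:2][CH:9]=[O:3]`, is a chain of four reacting atoms: the methylene end C4, then C2, then the aldehyde carbon C9, then the oxygen O3. The second reactant, `C1CO[CH:8]=[CH:6]C1`, is a six-membered ring with one oxygen and one double bond, C8-C6. C8 is bonded directly to the ring oxygen. C6 is bonded to a ring methylene group.

The two ends of the chain, C4 and O3, can meet the double bond in two orientations. On path 1 and path 2 the C4-C6 bond forms and the O3-C8 bond forms, so C8 ends up carrying two oxygen atoms, as in `[CH:2]1=[CH:9][O:3][C@@H:8]2OCCC[C@@H:6]2[CH2:4]1` and `[CH:2]1=[CH:9][O:3][C@H:8]2OCCC[C@H:6]2[CH2:4]1`. These two drawings are mirror images, and each of the two paths gives both enantiomers. On path 3 and path 4 the C4-C8 bond forms and the O3-C6 bond forms, so each of C8 and C6 carries one oxygen, as in `[CH:2]1=[CH:9][O:3][C@H:6]2CCCO[C@H:8]2[CH2:4]1`. On every path C2-C9 rises to a double bond, and C4-C2, C9-O3 and the ring's own double bond each become single. Each orientation comes in two shapes: path 1 and path 3 are endo, path 2 and path 4 are exo. In all four the reacting atoms form a ring of six atoms at the transition state.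

What would one say from the structures alone? The forecaster reasoned that the aldehyde group should draw density away from C4. It reasoned that the ring oxygen should push density onto C6. The forecaster expected the pairing of C4 with C6 to be the good one, and it thought that a carbon bearing two oxygens should be a stable arrangement in the product. Path 1 and path 2 should therefore come below path 3 and path 4 in barrier. Within each pair the forecaster expected that the endo shape would be stabilised and would come below the exo shape, with this gap expected to be the smaller of the two.

Now to the saddle points, taken in turn. A word on the measure used: bond orders are Wiberg bond orders in the IAO basis, at B3LYP-D3(BJ)/def2-SVP. The optimised structure has C4-C8 at 1.94 Å and O3-C6 at 2.24 Å at the transition state of path 3; C4-C8 has covered 52% of the way to its product bond order, and O3-C6 has covered 30% of the way to its product bond order. Turning to path 1, the geometry shows C4-C6 at 1.96 Å and O3-C8 at 2.37 Å at the transition state of path 1, where C4-C6 has covered 53% of the way to its product bond order and O3-C8 has covered 20% of the way to its product bond order. Path 4 comes with C4-C8 at 1.97 Å and O3-C6 at 2.17 Å at the transition state of path 4; here C4-C8 has covered 51% of the way to its product bond order, and O3-C6 has covered 32% of the way to its product bond order. Path 2 has C4-C6 at 1.99 Å and O3-C8 at 2.30 Å at the transition state of path 2; C4-C6 has covered 52% of the way to its product bond order, and O3-C8 has covered 22% of the way to its product bond order.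

On where each saddle point lies along its path, the transition state of path 3 is central and the transition state of path 4 is central. For the other orientation, the transition state of path 1 is early and the transition state of path 2 is early.

The energies need a convention: unless something else is named, an energy here is an electronic energy at ωB97M-V/def2-TZVP on geometries from B3LYP-D3(BJ)/def2-SVP in the gas phase, and a barrier is counted from the separated molecules. On the order of the four: the blind forecast that the barriers would rise in the order path 1, path 2, path 3 and path 4 holds as far as the calculation tells them apart: in rising order of the barrier in electronic energy above the separated molecules at ωB97M-V/def2-TZVP//B3LYP-D3(BJ)/def2-SVP in the gas phase: path 2, 23.3 kcal/mol, and path 1, 23.7 kcal/mol, about the same; path 4, 29.4 kcal/mol, and path 3, 30.3 kcal/mol, about the same. Across the whole fork the calculation finds a range of 7.0 kcal/mol between the lowest and the highest value of the barrier in electronic energy above the separated molecules at ωB97M-V/def2-TZVP//B3LYP-D3(BJ)/def2-SVP in the gas phase in the series. For the two paths that make C4-C6, the barrier in electronic energy above the separated molecules at ωB97M-V/def2-TZVP//B3LYP-D3(BJ)/def2-SVP in the gas phase of path 2 and that of path 1 lie 0.4 kcal/mol apart, which counts as about the same. In the computed numbers path 2 and path 1 lie too close to name a winner. Between the two exo shapes, the barrier in electronic energy above the separated molecules at ωB97M-V/def2-TZVP//B3LYP-D3(BJ)/def2-SVP in the gas phase of path 2 lies 6.1 kcal/mol below that of path 4.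

The products remain to be placed: in rising order of the reaction energy in electronic energy between the separate, relaxed molecules of the two sides at ωB97M-V/def2-TZVP//B3LYP-D3(BJ)/def2-SVP in the gas phase: path 1, -33.7 kcal/mol, and path 2, -33.7 kcal/mol, about the same; path 3, -30.4 kcal/mol, and path 4, -30.4 kcal/mol, about the same. Does the reaction energy go along with the barrier here? Among the four paths, in every pair that differs in both, the lower barrier in electronic energy above the separated molecules at ωB97M-V/def2-TZVP//B3LYP-D3(BJ)/def2-SVP in the gas phase goes with the lower reaction energy between the separate, relaxed molecules of the two sides.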